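`FC(F)[C:4]#[N+:3][S-:8].CC[CH:6]=[C:2](C)C`

What changes in this cycloaddition when the hydrogen on C4 is swapped for a difluoromethyl group?

Let us begin with what the drawing tells us. The difluoromethyl member is `FC(F)[C:4]#[N+:3][S-:8].CC[CH:6]=[C:2](C)C>>CC[C@@H:6]1[C:4](C(F)F)=[N:3][S:8][C:2]1(C)C`, and the hydrogen member is `[CH:4]#[N+:3][S-:8].CC[CH:6]=[C:2](C)C>>CC[C@H:6]1[CH:4]=[N:3][S:8][C:2]1(C)C`. In each, C4 is triple-bonded to N3, and N3 is bonded to S8. The alkene `CC[CH:6]=[C:2](C)C` is the same in both: C6 bears an ethyl group, and C2 bears two methyl groups. Two bonds form, C4-C6 and S8-C2. The product `CC[C@@H:6]1[C:4](C(F)F)=[N:3][S:8][C:2]1(C)C` is a five-membered ring. The group that varies sits directly on C4, an atom that gains a bond.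

Now, what might one foresee from these structures alone? The forecaster reasoned that the two fluorines would draw density out of the dipole and would bring its empty orbital closer to the filled orbital of the alkene. The cycloaddition should then be easier. The forecaster expected the new group to meet some hindrance from the ethyl group on C6 as C4-C6 forms. The forecaster judged that the electronic gain would outweigh that hindrance, and it concluded that the difluoromethyl member would have the lower barrier by a small margin.

Energies are given in electronic energy at ωB97M-V/def2-TZVP//B3LYP-D3(BJ)/def2-SVP in the gas phase, unless something else is named, and a barrier is counted from the separated molecules. The blind forecast that the difluoromethyl member would have the lower barrier holds: the barrier in electronic energy above the separated molecules at ωB97M-V/def2-TZVP//B3LYP-D3(BJ)/def2-SVP in the gas phase for the difluoromethyl member, 7.0 kcal/mol, is lower than that for the hydrogen member, 11.8 kcal/mol. In the calculation, the barrier in electronic energy above the separated molecules at ωB97M-V/def2-TZVP//B3LYP-D3(BJ)/def2-SVP in the gas phase of the difluoromethyl member lies 4.8 kcal/mol below that of the hydrogen member. On the size of that gap, the blind forecast of 1.5 kcal/mol for the gap by which the difluoromethyl member would lie below the other, both barriers taken in electronic energy above the separated molecules at ωB97M-V/def2-TZVP//B3LYP-D3(BJ)/def2-SVP in the gas phase, came out 3.3 kcal/mol too small.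

Next, let us look at the transition states. By bond order is meant the Wiberg bond order in the IAO basis, at B3LYP-D3(BJ)/def2-SVP. Start with one saddle point, which has lengths of 2.21 Å for C4-C6 and 2.95 Å for S8-C2 at the transition state of the hydrogen member. The two members are about the same in the C4-C6 distance, the mean share of their change in bond order that the two forming bonds have made and the synchronicity, all at the transition state. The transition state is early in both members.

Now take S8-C2, the bond that closes the ring. S8-C2 at the transition state of the hydrogen member, 2.95 Å, is shorter than that bond at the transition state of the difluoromethyl member, 3.05 Å.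

Where does the step end? There, the reaction energy in electronic energy between the separate, relaxed molecules of the two sides at ωB97M-V/def2-TZVP//B3LYP-D3(BJ)/def2-SVP in the gas phase for the hydrogen member, -52.3 kcal/mol, is higher than that for the difluoromethyl member, -60.7 kcal/mol. Beside all this stands a second pair of barriers, where the barrier in electronic energy above the separated molecules at B3LYP-D3(BJ)/def2-SVP in the gas phase for the difluoromethyl member, 0.6 kcal/mol, is lower than that for the hydrogen member, 6.7 kcal/mol.

And the S8-C2 distance at the transition state: does it go along with the barrier in this pair?

In this pair the lower barrier in electronic energy above the separated molecules at ωB97M-V/def2-TZVP//B3LYP-D3(BJ)/def2-SVP in the gas phase goes with the longer S8-C2 distance at the transition state.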